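Start with what is attached to the reacting atoms. In `C/[N+:9]([CH2-:5])=[CH:1]/C#N` the nitrogen N9 carries a formal positive charge and a methyl group, and it stands between two carbons. One of them, C5, is a methylene end drawn with a formal negative charge. The other, C1, bears one hydrogen and the cyano group. In `CO[C:2]#[C:8]C` the triple bond joins C2, which carries the methoxy group, and C8, which carries a methyl group.

The product is `CO[C:2]1=[C:8](C)[CH2:5][N:9](C)[C@@H:1]1C#N`. It holds a five-membered ring made of four carbons and one nitrogen. To get there, C1-C2 forms and C5-C8 forms. The cyano-bearing carbon thus ends up next to the methoxy-bearing carbon, and the methylene end next to the methyl-bearing carbon. The triple bond of the alkyne is drawn as a double bond in the ring, and the N9-C1 double bond becomes a single bond.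

Three things are open. Where along the path does the transition state lie? How high is it? And do the two new bonds change together or one after the other?

Two conventions are needed before any number appears. For the energies, the level is B3LYP-D3(BJ)/def2-SVP in the gas phase and the energies are given in electronic energy, unless something else is named; a barrier is counted from the complex of the two partners. For the bonds, the bond orders are of Wiberg's kind, in the IAO basis.

The place to look on the way up is the pair of gaps between the two partners, from the cyano-bearing carbon to the methoxy-bearing carbon and from the methylene end to the methyl-bearing carbon. 26% into the stretch of the path in which the bonds change, the electronic energy at B3LYP-D3(BJ)/def2-SVP in the gas phase stands at 11.0 kcal/mol above the complex of the two partners; C1-C2 is 2.44 Å long (bond order 0.17), C5-C8 is 2.51 Å long (0.18).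

Where is the top from here? According to the calculation, the transition state comes at 29% of the stretch of the path in which the bonds change.

How high is that top? The climb comes out as an 11.2 kcal/mol barrier in electronic energy above the complex of the two partners at B3LYP-D3(BJ)/def2-SVP in the gas phase. A single-point energy on the same geometry yields an 11.0 kcal/mol barrier in electronic energy above the complex of the two partners at ωB97M-V/def2-TZVP//B3LYP-D3(BJ)/def2-SVP in the gas phase.

Beyond the top, the same two gaps are again what to watch, now with the ring closing around them, and the energy is to be read against the same zero. 74% into the stretch of the path in which the bonds change, the electronic energy at B3LYP-D3(BJ)/def2-SVP in the gas phase stands at 23.2 kcal/mol below the complex of the two partners; C1-C2 is 1.85 Å long (bond order 0.75), C5-C8 is 1.89 Å long (0.80).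

That leaves the question of sequence, which is decided over the whole stretch and for both new bonds. In the computed path, along the path C5-C8 and C1-C2 change together.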